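How high is the barrier of `O[CH:3]=[O:2].C[C:8](C)=[C:1](C)C>>C[C:8]1(C)[CH:3](O)[O:2][C:1]1(C)C`, and what does its transition state look like?

The forecaster thought of a thermal cycloaddition in which a carbonyl group would add across a carbon-carbon double bond and close a four-membered ring. Let us put names to the atoms. Partner A is `C[C:8](C)=[C:1](C)C`, which bears C1 and C8, and partner B is `[O:2]=[CH:3]O`, which bears O2 and C3. C1 and C8 are the two carbons of the double bond, and each carries two methyl groups. In partner B, C3 bears the hydroxyl group and is double-bonded to O2. As drawn, C8-C3 and C1-O2 form, C1-C8 and C3-O2 each drop to a single bond, and a four-membered ring closes.

Now follow the forecast from there. The forecaster reasoned that the two bonds would not need to form to the same extent at the saddle point. With four methyl groups on it, partner A should act as the nucleophile, and C3 should be the electrophilic end. The hydroxyl group on C3 was expected to blunt that end somewhat. The forecaster concluded that C8-C3 would be the shorter bond at the transition state and that C1-O2 would still be only beginning to form. The forecaster argued that a four-membered closure between two closed-shell pi systems would be intrinsically costly. It reasoned that suprafacial overlap on both components would be poor, and that the charge separation of an uneven path would find no stabilization. The four methyl groups should help somewhat by stabilizing positive charge at C1. The forecaster inferred a figure for the barrier from these costs. The forecaster judged that the transition state would be central.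

Now let us go through the calculation, beginning with the geometry. It locates a saddle point with a single imaginary frequency of 843i cm-1. Take the new carbon-carbon bond, which appears there as C8-C3 at 1.80 Å at the transition state; the forecast of 2.05 Å for C8-C3 was 0.25 Å too long. For scale, the path ends with C8-C3 at 1.56 Å at the product end of the path. The new carbon-oxygen bond comes next, with C1-O2 at 2.16 Å at the transition state. The forecast of 2.35 Å for C1-O2 was 0.19 Å too long. The path closes on C1-O2 at 1.46 Å at the product end of the path.

So what does reaching this geometry cost? What follows is electronic energy at ωB97M-V/def2-TZVP on geometries from B3LYP-D3(BJ)/def2-SVP in the gas phase wherever nothing else is named, with each barrier counted from the separated molecules. Reshaping the two molecules is one part of the climb, and the electronic distortion energy of partner A at B3LYP-D3(BJ)/def2-SVP in the gas phase, 15.8 kcal/mol, is smaller than that of partner B, 27.1 kcal/mol. The 15.8 kcal/mol of electronic energy to distort partner A, the 27.1 kcal/mol of electronic energy to distort partner B and the electronic interaction energy of 4.1 kcal/mol between them add up to the barrier of 47.0 kcal/mol in electronic energy above the separated molecules at B3LYP-D3(BJ)/def2-SVP in the gas phase. The main figure for the climb is a barrier in electronic energy above the separated molecules at ωB97M-V/def2-TZVP//B3LYP-D3(BJ)/def2-SVP in the gas phase that comes to 47.4 kcal/mol; the blind forecast of 43.0 kcal/mol for the barrier in electronic energy above the separated molecules at ωB97M-V/def2-TZVP//B3LYP-D3(BJ)/def2-SVP in the gas phase was 4.4 kcal/mol too low.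

Where do the electrons go on the way up? The bond orders are of Wiberg's kind, in the IAO basis and the charges are IAO charges, at B3LYP-D3(BJ)/def2-SVP. In partner A, the atoms show 0.01 e on C1 at the reactant end of the path and 0.26 e on C1 at the transition state, and its other alkene carbon has 0.00 e on C8 at the reactant end of the path and -0.06 e on C8 at the transition state. In partner B, the oxygen has -0.44 e on O2 at the reactant end of the path and -0.63 e on O2 at the transition state, while the carbon has 0.42 e on C3 at the reactant end of the path and 0.37 e on C3 at the transition state. Counted by molecule, partner A has given up 0.34 e of charge at the transition state, and partner B has taken up 0.34 e of charge at the transition state.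

Last, how far have the bonds come? For the two new ones, the bond order of C1-O2 at the transition state, 0.26, is smaller than that of C8-C3, 0.57. The two existing bonds stand at a bond order of 1.17 for C1-C8 at the transition state and a bond order of 1.25 for C3-O2. C8-C3 stands at 61% of its change in bond order, and C1-O2 stands at 28% of its change in bond order. The step has a synchronicity of 0.64 at the transition state. On average the two forming bonds stand at 45% of their change in bond order at the transition state. The blind forecast that the transition state would be central holds: this is a central transition state.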